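One partner, `[NH:3]=[CH2:8]`, is a methylene end, C8, doubly bonded to N3, which carries one hydrogen. The other partner, `C[C:4](N)([CH:2]=O)[NH2:9]`, is built around C4, a carbon that holds four neighbours: a methyl group, a free amino group, the amino nitrogen N9 with its hydrogen H9, and the aldehyde carbon C2.

The products, `[H]/[N:9]=[C:4](/C)N` and `O=[CH:2][CH2:8][NH2:3]`, show what has to happen. The aldehyde group leaves C4 and ends up on C8: C2-C4 breaks and C8-C2 forms. The hydrogen H9 leaves N9 and ends up on N3: H9-N9 breaks and N3-H9 forms. In the drawn structures C4-N9 rises to a double bond, and C8-N3 drops to a single bond. The six reacting atoms, C2, C4, N9, H9, N3 and C8, close a ring at the transition state.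

That leaves several things open. Where do the atoms of this ring stand at the reactant end of the path? Where along the path does the transition state lie, and how high is it? Does the move of the aldehyde group keep pace with the move of the hydrogen?

Two conventions come in here, ahead of any value. For the energies, what follows is electronic energy at B3LYP-D3(BJ)/def2-SVP in the gas phase wherever nothing else is named, with each barrier counted from the complex of the two partners. For the bonds, the bond orders are of Wiberg's kind, in the IAO basis and the charges are IAO charges.

The reactant end is the place to look at the two carbon-carbon contacts of C2 and at the position of H9 between its two nitrogens. There, 1% into the stretch of the path in which the bonds change, the electronic energy at B3LYP-D3(BJ)/def2-SVP in the gas phase stands at 19.4 kcal/mol above the complex of the two partners; C8-C2 is 2.37 Å long (bond order 0.07), N3-H9 is 1.85 Å long (0.08), C2-C4 is 1.67 Å long (0.83), H9-N9 is 1.02 Å long (0.84).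

Does the path pause anywhere between the two ends? In the calculation the path runs in one stage.

Where on this path is the top? By the computed profile, the transition state comes at 48% of the stretch of the path in which the bonds change. What to look at there is again C2 between its two carbons and H9 between its two nitrogens: 48% into the stretch of the path in which the bonds change, the electronic energy at B3LYP-D3(BJ)/def2-SVP in the gas phase stands at 41.5 kcal/mol above the complex of the two partners; C8-C2 is 1.99 Å long (bond order 0.45), N3-H9 is 1.59 Å long (0.21), C2-C4 is 2.11 Å long (0.35), H9-N9 is 1.09 Å long (0.70).

How high is that top? The climb comes out as a 41.5 kcal/mol barrier in electronic energy above the complex of the two partners at B3LYP-D3(BJ)/def2-SVP in the gas phase. On the same geometries, a second method yields a 51.5 kcal/mol barrier in electronic energy above the complex of the two partners at ωB97M-V/def2-TZVP//B3LYP-D3(BJ)/def2-SVP in the gas phase.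

How do the carbon shift and the hydrogen shift compare at the saddle point? On the side of the old bonds, at the transition state, H9-N9 is less advanced than C2-C4. On the side of the new bonds, C8-C2 is further along than N3-H9 at the transition state.

And over the whole path, what is the sequence? For the bond that releases the aldehyde group and the bond that takes up the hydrogen, along the path N3-H9 lags behind C2-C4. The two bonds of H9 are the remaining pair to ask about, and here along the path H9-N9 and N3-H9 change together.

What remains is the product end, where the questions are how close C2 has come to C8, how distant it is from C4, and which nitrogen holds H9. At that end, 99% into the stretch of the path in which the bonds change, the electronic energy at B3LYP-D3(BJ)/def2-SVP in the gas phase stands at 4.2 kcal/mol below the complex of the two partners; C8-C2 is 1.59 Å long (bond order 0.93), N3-H9 is 1.03 Å long (0.81), C2-C4 is 2.49 Å long (0.04), H9-N9 is 1.74 Å long (0.11).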